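A: On seeing `c1c(cccc1)/C=C/C(=O)O[CH2:2][C@@H](O)c1cc(OC)c(cc1)OC.C1(c2c(C([N:7]1[O:5])=O)cccc2)=O>>c1cc(c(cc1[C@H](O)[CH:2]OC(=O)/C=C/c1ccccc1)OC)OC.[N:7]1([OH:5])C(=O)c2c(cccc2)C1=O`, the forecaster reasoned that the oxyl oxygen O5 would pull H2 off the methylene carbon C2.

B: What kind of step is that?

A: The reaction is a hydrogen atom transfer to the phthalimide N-oxyl radical.

B: Which way did the forecaster think the energy would go?

A: The forecaster reasoned that the H2-O5 bond would be fairly weak because the electron-poor imide should stabilise the oxyl radical, but it mistook the cause: the nitrogen lone pair stabilises the radical, and the pull of the imide carbonyls lessens that effect. It expected only a modest weakening of C2-H2 by the neighbouring oxygen, whose lone pair should be tied up with the ester carbonyl. It thought the electrophilic oxyl radical would want an electron-rich hydrogen, and it reasoned that the inductive pull of the acyloxy group and the hydroxyl-bearing carbon would work against that. So it expected the step to be uphill.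

B: And the barrier?

A: The forecaster expected the two partners to lose part of their binding at the transition state, and that loss should add to the barrier. It guessed a barrier from the uphill step, the unfavourable polarity and this lost binding.

B: What should the transition state look like?

A: Since the step should be uphill, the forecaster expected a late transition state with H2 closer to O5 than to C2. It guessed a length for each of the two bonds.

B: Now the calculation. On what terms do its energies stand?

A: Gas-phase electronic energy is meant, measured from the complex of both partners. The neural network potential OrbMol v2 supplied both geometries and energies. The potential mimics ωB97M-V/def2-TZVPD. A small network taught on like steps at the potential's target DFT level adjusted the electronic energies and left the geometries unchanged.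

B: How high is the step?

A: The climb comes out as a 29.4 kcal/mol barrier. The blind guess of 19.0 kcal/mol for the barrier proved 10.4 kcal/mol too low. A single arrangement and conformer of the partners was followed, and a lower one is not ruled out.

B: And the energy of the products?

A: This step carries a reaction energy of 16.9 kcal/mol, from the first minimum to the last, with the products still together as one complex.

B: What of N7-O5, the bond next to the oxyl oxygen?

A: The calculation returns N7-O5 measuring 1.25 Å at the reactant end, N7-O5 measuring 1.33 Å in the transition structure and N7-O5 measuring 1.36 Å at the end of the path.

B: Now the bond that breaks.

A: The computed structures show C2-H2 measuring 1.09 Å at the path's start and C2-H2 measuring 1.35 Å at the saddle point. The guess of 1.32 Å for C2-H2 was 0.03 Å too short.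

B: And the bond that forms?

A: In the calculation the two pictures give H2-O5 at 0.98 Å in the path's last minimum and H2-O5 measuring 1.20 Å at the saddle. The guess of 1.19 Å for H2-O5 proved 0.01 Å too short. Electronic energies contain no zero-point energy, while a hydrogen moves in this step.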